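The ring of atoms in which the bonds change can be read off the labels of the reaction as drawn, `Br[C:2]([CH:7]=[CH2:5])=[CH2:6].CCOC[CH:3]=[O:9]>>CCOC[C@@H:3]1[CH2:5][CH:7]=[C:2](Br)[CH2:6][O:9]1`. At the saddle point, the ring of reacting atoms has six members: C5, C7, C2, C6, O9 and C3. This saddle point is endo. As drawn, from left to right, this step is a hetero-Diels-Alder reaction of a diene with a heterodienophile.

The diene carries bromine on C2, and its two methylene ends are C5 and C6. The aldehyde carries the ethoxymethyl group on C3. Two bonds form: C5-C3 joins carbon to carbon, and C6-O9 joins carbon to oxygen. C7-C2 rises to a double bond. C5-C7 drops to a single bond, C2-C6 drops to a single bond, and C3-O9 drops to a single bond. Bromine stays on C2 in the product, `CCOC[C@@H:3]1[CH2:5][CH:7]=[C:2](Br)[CH2:6][O:9]1`, and the ethoxymethyl group stays on C3.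

The saddle point and the minima on both sides were optimised at B3LYP-D3(BJ)/def2-SVP. Three further levels are single points on those same geometries. How far does the barrier differ from level to level, and how high does it stand at each one? What becomes of the reaction energy on the same structures? Unless something else is named, barriers are counted from the separated molecules and given in electronic energy, in the gas phase, at B3LYP-D3(BJ)/def2-SVP.

The single points can be taken in turn. Going from B3LYP-D3(BJ)/def2-SVP to M06-2X/def2-TZVP//B3LYP-D3(BJ)/def2-SVP, in electronic energy in the gas phase, raises the barrier, counted from the separated molecules, by 6.4 kcal/mol. The next single point uses the same structures: going from B3LYP-D3(BJ)/def2-SVP to PBE0-D3(BJ)/def2-TZVP//B3LYP-D3(BJ)/def2-SVP, in electronic energy in the gas phase, raises the barrier, counted from the separated molecules, by 1.8 kcal/mol. For the third single point, going from B3LYP-D3(BJ)/def2-SVP to ωB97X-D/def2-SVP//B3LYP-D3(BJ)/def2-SVP, in electronic energy in the gas phase, raises the barrier, counted from the separated molecules, by 3.4 kcal/mol.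

The barriers themselves come in the same order of levels, with the geometry's own level at the head. The calculation starts from a barrier of 17.9 kcal/mol in electronic energy above the separated molecules at B3LYP-D3(BJ)/def2-SVP in the gas phase. The same saddle point then carries a barrier of 24.3 kcal/mol in electronic energy above the separated molecules at M06-2X/def2-TZVP//B3LYP-D3(BJ)/def2-SVP in the gas phase. The next single point comes out with a barrier of 19.7 kcal/mol in electronic energy above the separated molecules at PBE0-D3(BJ)/def2-TZVP//B3LYP-D3(BJ)/def2-SVP in the gas phase. The third single point gives this saddle point a barrier of 21.3 kcal/mol in electronic energy above the separated molecules at ωB97X-D/def2-SVP//B3LYP-D3(BJ)/def2-SVP in the gas phase.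

Now the reaction energies, again in the same order of levels. The optimised minima have a reaction energy of -30.0 kcal/mol in electronic energy between the separate, relaxed molecules of the two sides at B3LYP-D3(BJ)/def2-SVP in the gas phase. The first single point on them yields a reaction energy of -29.7 kcal/mol in electronic energy between the separate, relaxed molecules of the two sides at M06-2X/def2-TZVP//B3LYP-D3(BJ)/def2-SVP in the gas phase. The second comes out with a reaction energy of -32.3 kcal/mol in electronic energy between the separate, relaxed molecules of the two sides at PBE0-D3(BJ)/def2-TZVP//B3LYP-D3(BJ)/def2-SVP in the gas phase. The third closes the series with a reaction energy of -35.2 kcal/mol in electronic energy between the separate, relaxed molecules of the two sides at ωB97X-D/def2-SVP//B3LYP-D3(BJ)/def2-SVP in the gas phase.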